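`C[C:3](=[O:6])[C@H:9](c1ccoc1)[SiH:7](C)C>>C/[C:3]([O:6][SiH:7](C)C)=[CH:9]/c1ccoc1`

`COC(OC)[C@@H:9]([C:3](C)=[O:6])[SiH:7](C)C>>COC(OC)/[CH:9]=[C:3](/C)[O:6][SiH:7](C)C`

The two reactions drawn here belong to one class: read from left to right, each is a 1,3-shift of a silyl group from carbon to oxygen.

Shared by the 3-furyl member and the dimethoxymethyl member: each starts from a methyl ketone. Its carbonyl carbon C3 carries a methyl group and a double bond to O6. Next to C3 stands C9, a carbon with one hydrogen, and C9 also holds the dimethylsilyl group through Si7. Silicon keeps its own hydrogen and its two methyl groups from start to end. The bond changes are shared too: Si7-O6 forms, Si7-C9 breaks, C9-C3 rises to a double bond, and C3-O6 drops to a single bond.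

The one group that differs sits directly on C9, a reacting atom at one end of the breaking bond and of the new double bond. In the 3-furyl member, that group is a five-membered furan ring with one ring oxygen, joined to C9 through a ring carbon. In the dimethoxymethyl member, it is a single carbon carrying one hydrogen and two methoxy groups. Each product is a silyl enol ether: O6 carries the dimethylsilyl group, C3 keeps its methyl group, and C9 keeps its hydrogen and its own varied group on the new carbon-carbon double bond.

Either member's barrier starts from the reactant at its lowest located minimum; all barriers here come from one level, B3LYP-D3(BJ)/def2-SVP, in the gas phase; both kinds of energy rest on the geometries computed at B3LYP-D3(BJ)/def2-SVP, and the harmonic frequencies are computed there too; two barriers that lie 1.0 kcal/mol or less apart count as too close to call; for the free energies every molecule counts as an ideal gas at 1 atm and 298.15 K. For the 3-furyl member the barrier in electronic energy is 35.2 kcal/mol, for the dimethoxymethyl member it is 34.7 kcal/mol: the two lie 0.5 kcal/mol apart, too close to call. The 3-furyl member comes to a barrier of 33.9 kcal/mol in free energy, the dimethoxymethyl member to one of 35.1 kcal/mol, a gap of 1.2 kcal/mol with the 3-furyl member as the lower. From electronic energy to free energy the 3-furyl member's barrier moves by -1.3 kcal/mol and the dimethoxymethyl member's by +0.4 kcal/mol; with its sign, as the dimethoxymethyl member's barrier less the 3-furyl member's, the gap reads -0.5 kcal/mol and then +1.2 kcal/mol: a move of 1.7 kcal/mol. For the 196 pairs counted in this class, which 185 reactions make up, 0.4 kcal/mol is the median size of a barrier's move and 0.5 kcal/mol that of a gap's; eight of ten gaps move by 0.9 kcal/mol or less; where the gap is called in electronic energy, in 127 pairs, the order holds in free energy in 105, turns in none and is too close to call in 22; the count holds this pair too. With a further pair of the class in view, the gap in free energy is usually found within 0.9 kcal/mol of the gap in electronic energy; a barrier by itself moves by 0.4 kcal/mol in the median, no further than a gap (0.5 kcal/mol); the 0.9 kcal/mol comes from the spread of the gaps' moves and holds nothing of the error of the harmonic treatment. With 1.7 kcal/mol, the move of this pair's gap lies beyond the 0.9 kcal/mol that eight of ten keep; too close to call in electronic energy, the pair's order is called in free energy: the 3-furyl member has the lower barrier.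

How often such an estimate holds was counted on some computed cases of the class; for further cases it may hold less often.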